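The reactant `C/N=[C:7]1\[CH:3]=[N:4][C:6]1(C)O` is a ring of four atoms, C7, C3, N4 and C6. C6 carries a methyl group and a hydroxyl group and is bonded to both N4 and C7. C7 bears an exocyclic double bond to a nitrogen atom that carries a methyl group. C3 holds one hydrogen and is drawn with a double bond to N4. In the product `CN=[C:7]=[CH:3]/[N:4]=[C:6](\C)O` the ring is gone and the same atoms stand in an open chain. Reading one drawing against the other gives the bond changes. C6-C7 breaks. C3-C7 rises to a double bond, so C7 becomes the central carbon of a cumulated unit between C3 and the methyl-bearing nitrogen. C3-N4 drops to a single bond. C6-N4 rises to a double bond, and C6 keeps its methyl and hydroxyl groups. The whole step is `C/N=[C:7]1\[CH:3]=[N:4][C:6]1(C)O>>CN=[C:7]=[CH:3]/[N:4]=[C:6](\C)O`. At the saddle point the reacting atoms form a ring of four atoms.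

The saddle point and the minima on both sides of it were optimised at B3LYP-D3(BJ)/def2-SVP in the gas phase; each further level enters as a single point on those geometries. How high is the barrier for opening the ring, and how does the product end compare with the reactant end? How much does each answer move when the level is changed? For what follows, energies are given in electronic energy at B3LYP-D3(BJ)/def2-SVP in the gas phase, unless something else is named, and a barrier is counted from the minimum at the reactant end of the path. For the opening of the ring the calculation gives a 28.8 kcal/mol barrier in electronic energy above the minimum at the reactant end of the path at B3LYP-D3(BJ)/def2-SVP in the gas phase. Across the step it gives a reaction energy in electronic energy between the minima at the two ends of the path at B3LYP-D3(BJ)/def2-SVP in the gas phase that comes to -6.7 kcal/mol.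

The next level to consider yields a 33.2 kcal/mol barrier in electronic energy above the minimum at the reactant end of the path at M06-2X/def2-TZVP//B3LYP-D3(BJ)/def2-SVP in the gas phase. As for the shift, set against B3LYP-D3(BJ)/def2-SVP, M06-2X/def2-TZVP//B3LYP-D3(BJ)/def2-SVP raises the barrier, counted from the minimum at the reactant end of the path, by 4.4 kcal/mol, both in electronic energy in the gas phase. Between the two ends the calculation gives a reaction energy in electronic energy between the minima at the two ends of the path at M06-2X/def2-TZVP//B3LYP-D3(BJ)/def2-SVP in the gas phase that comes to -5.4 kcal/mol.

The third level yields a 34.1 kcal/mol barrier in electronic energy above the minimum at the reactant end of the path at ωB97M-V/def2-TZVP//B3LYP-D3(BJ)/def2-SVP in the gas phase. Here, set against B3LYP-D3(BJ)/def2-SVP, ωB97M-V/def2-TZVP//B3LYP-D3(BJ)/def2-SVP raises the barrier, counted from the minimum at the reactant end of the path, by 5.3 kcal/mol, both in electronic energy in the gas phase. Across the step the calculation then gives a reaction energy in electronic energy between the minima at the two ends of the path at ωB97M-V/def2-TZVP//B3LYP-D3(BJ)/def2-SVP in the gas phase that comes to -1.9 kcal/mol.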